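As drawn in `C[C:4]#[CH:9].C1COC([S:8][OH:3])O1>>C[C:4](=[CH2:9])[S@:8](C1OCCO1)=[O:3]`, a methyl group stands on C4 of propyne, and C9 is the terminal alkyne carbon, bearing one hydrogen. The second molecule is a sulfenic acid: its sulfur, S8, bears a dioxolane ring at the ring carbon flanked by both ring oxygens, and its oxygen, O3, bears H3. That ring has five atoms. The step drawn here, read from left to right, is a syn addition of a sulfenic acid to an alkyne over five centres, giving the vinyl sulfoxide. Two bonds are new on the product side and one is gone. The O3-H3 bond breaks, and H3 appears on the terminal carbon in the new C9-H3 bond. The other new bond, C4-S8, joins the sulfur to the carbon bearing the methyl group. C9-C4, drawn as a triple bond in propyne, is drawn as a double bond in the product. The link between sulfur and O3 is drawn single in the acid and double in the product, where O3 carries no hydrogen. The two molecules end as one, `[CH2:9]=[C:4](C)[S@@:8](=[O:3])C1OCCO1`, in which C9 is a methylene end with the former H3 as one of its two hydrogens. The sulfur of this product is drawn with a defined configuration. The class is one in which two molecules become one; for both reaction energies the reactant side's energy is taken off the product side's: a difference between the separate, relaxed molecules of the two sides; the geometries, the harmonic frequencies and the energies all come from one level, B3LYP-D3(BJ)/def2-SVP in the gas phase. This step's reaction energy is -26.5 kcal/mol in electronic energy and -23.7 kcal/mol with zero-point energy: a correction of +2.8 kcal/mol. Zero-point energy is what vibrations hold even at absolute zero; two molecules end as one, so free motion has turned into further vibrations, and the product side holds more zero-point energy. For the 22,029 computed steps of whatever class in which two molecules become one, the largest with 28 non-hydrogen atoms, the middle one of the corrections is +4.5 kcal/mol; four in five stay between +3.4 kcal/mol and +5.6 kcal/mol; a step of an unknown class can go by this: add 4.5 kcal/mol to its electronic reaction energy, give or take 1.1 kcal/mol. That margin comes from the classes counted, most of them cycloadditions, and holds less often outside them. Narrowed to this class (289 counted steps) the median correction is +2.9 kcal/mol and four in five fall between +2.7 kcal/mol and +3.1 kcal/mol; this step lies inside that range. With the class known, add 2.9 kcal/mol to a further step's electronic reaction energy to get the one with zero-point energy, with a margin of 0.2 kcal/mol (how far that range reaches from its median); the margins told here describe the correction's spread, not the reaction energy's accuracy. The coarser rule, worked on this step, gives -22.0 kcal/mol where the calculation has -23.7 kcal/mol: 1.7 kcal/mol apart, outside the coarser rule's margin of 1.1 kcal/mol. Worked with the class's median, -26.5 kcal/mol plus 2.9 kcal/mol comes to -23.6 kcal/mol, 0.1 kcal/mol from the computed -23.7 kcal/mol, inside the class's margin of 0.2 kcal/mol; here the class's rule comes nearer.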